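The bonds to be made and broken lie between the named atoms of `[NH:7]=[CH2:8].C[CH2:2][CH:9](C)[NH2:4]>>[H]/[N:4]=[CH:9]\C.C[CH2:2][CH2:8][NH2:7]`. The bonds that change in this step: a carbon-carbon bond forms, a hydrogen-nitrogen bond forms, a carbon-carbon bond breaks, a hydrogen-nitrogen bond breaks, a carbon-nitrogen single bond becomes a double bond and a carbon-nitrogen double bond becomes a single bond; the members of its class, steps that start from two molecules, drawn from a public data set and recomputed here, share this pattern. Of a structure only the changing bonds, and which of them have an atom in common, decide on membership; 10 non-hydrogen atoms is the largest member's size. One molecule is methanimine, `[NH:7]=[CH2:8]`, in which N7 bears one hydrogen, C8 bears two, and a double bond joins the two atoms. The other is sec-butylamine, `C[CH2:2][CH:9](C)[NH2:4]`. Its C9 carries a methyl group, one hydrogen and the amino nitrogen N4, and is bonded to C2, the methylene carbon of an ethyl group. N4 bears H4 and one further hydrogen. The ethyl group changes carbon: C2-C9 breaks and C8-C2 forms. H4 changes nitrogen: the H4-N4 bond breaks and N7-H4 forms. C9-N4 rises to a double bond, and C8-N7 drops to a single bond. At the saddle point the reacting atoms form a ring of six atoms, running C2, C8, N7, H4, N4, C9 and back to C2. The products are ethanimine, in which N4 now bears one hydrogen and C9 a methyl group and one hydrogen, and propylamine, in which C8 now bears the ethyl group and N7 bears two hydrogens, one of them the former H4. Both barriers count from the separated molecules, at B3LYP-D3(BJ)/def2-SVP in the gas phase, with geometries and harmonic frequencies of that level; in this class two molecules meet at the saddle point. At absolute zero the vibrations still hold energy, the zero-point energy; its change up to the saddle point corrects the electronic barrier. This step's barrier is 66.6 kcal/mol in electronic energy and 64.4 kcal/mol with zero-point energy: a correction of -2.2 kcal/mol. 91 of this class's steps give a median correction of -1.6 kcal/mol; their middle four fifths span -3.0 kcal/mol to -0.1 kcal/mol; the step told here lies inside that range. With only the electronic barrier of a further step in hand: take off 1.6 kcal/mol, keep 1.5 kcal/mol as margin; at least four of five counted steps lay inside. Here: 66.6 kcal/mol less 1.6 kcal/mol leaves 65.0 kcal/mol, against 64.4 kcal/mol computed: 0.6 kcal/mol apart, inside the margin. This step's electronic barrier is better taken from ωB97M-V/def2-TZVP, which on the same geometries gives 78.1 kcal/mol.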